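On seeing the two molecules, the forecaster pictured a four-centre exchange, in which a hydroxyl group would move from one carbon to another while its hydrogen stays on the oxygen. The step itself can be read from the drawn reaction, `C[C:1](=O)[OH:8].C[C:6]#[N:7]>>C/[C:6](=[N:7]/[C:1](C)=O)[OH:8]`. The hydroxyl oxygen O8 starts on the acyl carbon C1 of `C[C:1](=O)[OH:8]` and ends on the nitrile carbon C6 of `C[C:6]#[N:7]`. The C1-O8 bond breaks, the O8-C6 bond forms, and the C1-N7 bond forms. The product is `CC(=O)/N=C(/C)O`.

The forecaster reasoned that an exchange through so small a ring would be intrinsically costly. It thought the nitrile nitrogen only weakly nucleophilic and the acyl carbon a moderate electrophile, so that the new bond to nitrogen would give scant help while a strong carbon-oxygen bond was being stretched. The forecaster argued that the oxygen would have to pivot between two carbons inside the ring, and that the nitrile would have to bend sharply at nitrogen. The forecaster assumed no assistance from a second acid molecule, and the barrier was expected to be high on that account. On the energy balance the forecaster judged the product to be noticeably less stable than the two starting molecules. The forecaster concluded that the transition state should therefore look like the product, that the breaking carbon-oxygen bond should be substantially stretched there, and that the new carbon-oxygen bond should already be well on its way.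

The calculation comes next, beginning with geometry. The located saddle point has the reacting atoms C1, O8, C6 and N7 in a ring of four atoms, and it carries a single imaginary frequency of 658i cm-1. Within that mode, O8-C6 makes up 47% of the stretching of the three forming and breaking bonds in the imaginary mode. For the bond that forms to oxygen, the optimised structure has O8-C6 measuring 1.80 Å at the transition state, against O8-C6 measuring 1.31 Å at the product end of the path. On this distance, the blind forecast of 1.85 Å for O8-C6 at the transition state came out 0.05 Å too long, which counts as a hit. The bond that breaks starts with C1-O8 measuring 1.36 Å at the reactant end of the path, and the saddle point shows C1-O8 measuring 1.75 Å at the transition state. The forecast of 1.95 Å for C1-O8 came out 0.20 Å too long. The remaining new contact appears with C1-N7 measuring 1.89 Å.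

How far has each bond changed at this geometry? One convention is needed for that question: bond orders are Wiberg bond orders in the IAO basis and charges are IAO charges, at B3LYP-D3(BJ)/def2-SVP. For the breaking bond, C1-O8 has covered 53% of the way to its product bond order at the transition state. For the two forming bonds, C1-N7 has covered 34% of the way to its product bond order, and O8-C6 has covered 34% of the way to its product bond order. The nitrile linkage keeps a C6-N7 bond order of 2.32. Over the whole set, on average the three forming and breaking bonds stand at 41% of their change in bond order. That leads to the position of the saddle point along the path: the blind forecast that the transition state would be late does not hold: this is a central transition state.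

The energies remain, and they need a convention as well: the level is M06-2X/def2-TZVP//B3LYP-D3(BJ)/def2-SVP in the gas phase and the energies are given in electronic energy, unless something else is named; a barrier is counted from the complex of the two partners. For the naming of the fragments, partner A is `C[C:1](=O)[OH:8]`, which bears C1 and O8, and partner B is `C[C:6]#[N:7]`, which bears C6 and N7. A decomposition of the climb is available from the separated molecules, where the 42.4 kcal/mol of electronic energy to distort partner A, the 9.9 kcal/mol of electronic energy to distort partner B and the electronic interaction energy of 1.9 kcal/mol between them add up to the barrier of 54.2 kcal/mol in electronic energy above the separated molecules at B3LYP-D3(BJ)/def2-SVP in the gas phase. Between the ends of the path, the computed profile has a reaction energy in electronic energy between the minima at the two ends of the path at M06-2X/def2-TZVP//B3LYP-D3(BJ)/def2-SVP in the gas phase that comes to -7.2 kcal/mol. At this level and between these minima, the forecast that the product would be noticeably less stable than the starting molecules does not hold. The height of the saddle point comes out as a 63.2 kcal/mol barrier in electronic energy above the complex of the two partners at M06-2X/def2-TZVP//B3LYP-D3(BJ)/def2-SVP in the gas phase. Regarding that height, the blind forecast of 47.0 kcal/mol for the barrier in electronic energy above the complex of the two partners at M06-2X/def2-TZVP//B3LYP-D3(BJ)/def2-SVP in the gas phase came out 16.2 kcal/mol too low.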